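`N#CC[C:3](=[O:9])[CH:4]=[C:10]=[O:7].C[C:5](C(F)(F)F)=[O:1]>>C[C@:5]1(C(F)(F)F)[O:9][C:3](CC#N)=[CH:4][C:10](=[O:7])[O:1]1`

`FC(F)(F)c1cccc([C:3]([CH:4]=[C:10]=[O:7])=[O:9])c1.C[C:5](C(F)(F)F)=[O:1]>>C[C@:5]1(C(F)(F)F)[O:9][C:3](c2cccc(C(F)(F)F)c2)=[CH:4][C:10](=[O:7])[O:1]1`

The two reactions shown share their class: either one, taken from left to right as drawn, is a [4+2] cycloaddition of an alpha-oxoketene with a carbonyl compound to a 1,3-dioxin-4-one.

Both reactions use the same carbonyl partner, `C[C:5](=[O:1])C(F)(F)F`, in which C5 is double-bonded to O1 and carries a methyl group and a trifluoromethyl group. The other molecule on the left-hand side has the same working end in the cyanomethyl member and in the 3-(trifluoromethyl)phenyl member: C3 is double-bonded to O9 and joined to C4, C4 is double-bonded to C10, and C10 is double-bonded to O7. The right-hand side of each member is one molecule, a six-membered ring with two oxygen atoms in it. That ring runs C5, O9, C3, C4, C10, O1 and back to C5. Two bonds form, the same two in both members: O9-C5 and C10-O1. As drawn, no pair of atoms comes fully apart. O9-C3, C4-C10 and C5-O1 each drop to a single bond, and C3-C4 rises to a double bond.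

The one group that changes from member to member is the group on C3. In the cyanomethyl member it is a methylene carbon bearing a cyano group. In the 3-(trifluoromethyl)phenyl member it is a benzene ring joined to C3 through a ring carbon, with a trifluoromethyl group meta to that link. On both sides of each reaction this group sits directly on C3, an atom whose bonds change. On the right-hand side C3 is a ring atom, bonded to O9 and C4.

Gas phase and electronic energy are common to the four reaction energies; lower means further towards the negative; at 1.0 kcal/mol or less apart, two reaction energies are too close to call; both reaction energies are defined alike: the difference between the separate, relaxed molecules of the two sides, with the left-hand side subtracted; the four numbers rest on the structures optimised at B3LYP-D3(BJ)/def2-SVP.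

Taken at B3LYP-D3(BJ)/def2-SVP, the reaction energy is -30.3 kcal/mol in the cyanomethyl member's case and -32.8 kcal/mol in the 3-(trifluoromethyl)phenyl member's; the 3-(trifluoromethyl)phenyl member's reaction energy is the lower of the two, by 2.5 kcal/mol.

The cyanomethyl member's reaction energy at ωB97M-V/def2-TZVP amounts to -28.2 kcal/mol, the 3-(trifluoromethyl)phenyl member's to -30.1 kcal/mol: the 3-(trifluoromethyl)phenyl member is lower in reaction energy by 1.9 kcal/mol.

Run the 3-(trifluoromethyl)phenyl member's reaction forwards and the cyanomethyl member's backwards, on paper: the energy of that exchange is the 3-(trifluoromethyl)phenyl member's reaction energy less the cyanomethyl member's.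

As the level changes, the cyanomethyl member's reaction energy shifts by +2.1 kcal/mol, the 3-(trifluoromethyl)phenyl member's by +2.7 kcal/mol; the difference reads -2.5 kcal/mol at B3LYP-D3(BJ)/def2-SVP and -1.9 kcal/mol at ωB97M-V/def2-TZVP and so changes by 0.6 kcal/mol.

Within the class (824 counted pairs from 468 reactions), this change of level shifts a reaction energy by 1.3 kcal/mol and the difference within a pair by 0.6 kcal/mol, median sizes; in eight pairs out of ten the difference changes by at most 1.4 kcal/mol; a lower member is named at B3LYP-D3(BJ)/def2-SVP in 551 pairs; at ωB97M-V/def2-TZVP that member stays lower in 472, gives way in 1, and the call is too close in 78; that count includes this pair.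

Given a further pair from this class, the difference at B3LYP-D3(BJ)/def2-SVP is kept as the estimate at ωB97M-V/def2-TZVP, with 1.4 kcal/mol either way covering eight cases out of ten; the ranking is kept in 472 of 551 ranked pairs; the 0.6 kcal/mol of a difference compares with 1.3 kcal/mol for a reaction energy on its own: at least double; agreement between the two settings is counted; the accuracy of either level is a separate matter.

The rule, applied to this pair, misses by 0.6 kcal/mol, within the 1.4 kcal/mol allowed; and the 3-(trifluoromethyl)phenyl member keeps the lower reaction energy from B3LYP-D3(BJ)/def2-SVP to ωB97M-V/def2-TZVP.

How often such an estimate holds was counted on some computed cases of the class; for further cases it may hold less often.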